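I start with what hangs on the reacting atoms in `O=[S@@:1]1[CH2:6][CH:2]=[CH:4][C@H:9](Cc2ccccc2)[O:7]1>>O=[S:1]=[O:7].c1ccc(C/[CH:9]=[CH:4]\[CH:2]=[CH2:6])cc1`. C9 carries one hydrogen and a benzyl group, a methylene link out to a phenyl ring, and it is joined to the ring oxygen O7. That methylene link sits next to C9 and is drawn unchanged on both sides of the arrow. C6 is a plain methylene, two hydrogens and nothing else, bonded straight to sulfur. C2 and C4 each carry one hydrogen and make up the ring alkene, with C2 next to C6 and C4 next to C9. S1 carries a doubly bonded oxygen with no label, and that oxygen stands outside the ring. Walk round from sulfur and you pass C6, C2, C4, C9 and O7 and come back to S1, so the starting material is a six-membered ring with sulfur and oxygen side by side. S1 and C9 are both drawn as stereocentres.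

The step drawn here, read from left to right, is a retro-hetero-Diels-Alder loss of sulfur dioxide from a sultine to a diene.

Now the bookkeeping, atom by atom, the way I would mark it up on a scheme. C6-S1 breaks. C9-O7 breaks. Those are the two bonds that go, one on the sulfur side of the ring and one on the oxygen side. No bond forms between atoms that were apart in the ring. The rest is a shuffle of bond orders among atoms already joined. C6-C2 rises to a double bond, and C4-C9 rises to a double bond. C2-C4 drops to a single bond. O7-S1 rises to a double bond. The benzyl group stays on C9, which ends as a doubly bonded carbon with one hydrogen, and C6 ends as the terminal methylene of the diene. O7 stays on sulfur and, with the unlabelled oxygen, makes up sulfur dioxide. Neither product carries a stereocentre as drawn. At the saddle point the reacting atoms form a ring of six atoms, and the transition state is exo. How far have the two breaking bonds come at that point?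

Counted from the minimum at the reactant end of the path, the energies are electronic, at B3LYP-D3(BJ)/def2-SVP in the gas phase; how far a bond has come is measured by the share made of its change in Wiberg bond order from end to end of the path. The barrier comes to 24.9 kcal/mol, the reaction energy to +11.9 kcal/mol. The saddle point in numbers: C6-S1 2.34 Å (bond order 0.39) and C9-O7 1.99 Å (bond order 0.37). At the saddle point the two breaking bonds have come 58% of their way on the mean; its class, 134 steps computed alike, has a median of 55%, with eight of ten from 52% to 57%: this step lies at the upper edge of that span, within a point of its end. Halved at the median of their reaction energies, +6.8 kcal/mol, these steps show a median of 54% at the saddle points of the less uphill half and of 56% in the other half: in this class the bonds have come less far at the saddle points of the less uphill steps; this step is of the more uphill half. Three classes computed alike, in the order of their median reaction energies, each with that median and with the median of how far the bonds have come at its saddle points: a reduction of a carbonyl group by a borane (hydride from boron to carbon), 144 steps: -41.0 kcal/mol, 31%; an uncatalysed four-centre hydrosilylation of an imine, 47 steps: -28.6 kcal/mol, 46%; this step's class, 134 steps: +6.8 kcal/mol, 55%. In this step's class the bonds have come within 3 points of the class's median in eight of ten or more of the steps: so much to allow for on a next step of the class; less far the less uphill that next step is.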